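The groups on and next to the reacting atoms can be read from the drawing of the step: `C[C:2](=[CH2:7])[CH2:5][S@@:8](C)=[N:1]C(=O)c1ccccc1>>C[C:2]([CH2:7][N:1](C(=O)c1ccccc1)[S:8]C)=[CH2:5]`. The step drawn here, read from left to right, is a [2,3] rearrangement of an allyl sulfilimine to an N-allyl sulfenamide. In the reactant, S8 carries three groups: a methyl group, the methylene carbon C5, and N1, to which it is drawn with a double bond. N1 has one further substituent, a benzoyl group, bound through its carbonyl carbon. C5 links S8 to C2, and C2 bears a methyl group of its own and a double bond to the terminal methylene carbon C7. The drawing specifies the configuration at S8, the one stereocentre of the reactant. Along the chain, the labelled atoms stand in the order C7, C2, C5, S8, N1. The C7-N1 bond forms, joining the two ends of that chain, and the C5-S8 bond breaks. C2-C5 rises to a double bond, and C7-C2 drops to a single bond. The sulfur-nitrogen bond, drawn double in the reactant, is drawn single in the product. In the product, C5 is the terminal methylene carbon of the alkene, and C7 is a methylene carbon between C2 and N1. N1 there carries the benzoyl group, C7 and S8, while S8 is bonded to N1 and a methyl carbon, and the product as drawn has no stereocentre. As its zero a barrier has the reactant at its lowest located minimum; barriers are told in electronic energy, at B3LYP-D3(BJ)/def2-SVP; no structure was relaxed in a solvent model: each such model acts on the gas-phase geometries as they are. From a conductor-like polarizable continuum model of acetonitrile to the SMD (solvation model based on density) continuum model of acetonitrile this step's barrier goes from 19.0 kcal/mol to 18.2 kcal/mol, a shift of -0.8 kcal/mol with the change of model. Across the 43 steps counted in this class, this change of model moves the barrier by -0.7 kcal/mol in the median; -0.8 kcal/mol to -0.4 kcal/mol covers eight of ten steps; this step belongs to those counted and lies at the lower edge of that span. Should a further step of the class come up, take 0.7 kcal/mol off the value in the conductor-like model of acetonitrile, and the result estimates that step's barrier in the SMD model of acetonitrile, in most cases within 0.3 kcal/mol, the farthest that the span runs from its median; the margin speaks of the shift alone and leaves open whether either model is right. On the present step 19.0 kcal/mol less 0.7 kcal/mol comes out at 18.3 kcal/mol, and the calculation in the SMD model of acetonitrile has 18.2 kcal/mol; the gap, 0.1 kcal/mol, lies inside the margin; the barrier in the conductor-like model of acetonitrile, left as it is, lies 0.8 kcal/mol from the value computed in the SMD model of acetonitrile.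

How often such an estimate holds was counted on some computed cases of the class; for further cases it may hold less often.

On the same geometries the more reliable ωB97M-V/def2-TZVP puts this step's gas-phase barrier 11.0 kcal/mol higher than B3LYP-D3(BJ)/def2-SVP does.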